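Take the step as drawn: `CO[C@H]1C[C@@H:3]2[C:4](=O)[O:2][C@H:6]1[CH:5]=[CH:7]2>>O=[C:4]=[O:2].CO[C@H]1C[CH:3]=[CH:7][CH:5]=[CH:6]1`. C4 is a carbonyl carbon, bonded to the ring oxygen O2 and to C3, so an ester bridge of two atoms, C4 and O2, spans C3 and C6. The ring carbon next to C6 carries a methoxy group, and a methylene joins that carbon to C3. C5 and C7 are the two alkene carbons, C5 bonded to C6 and C7 bonded to C3.

What must change? Two bonds break: C3-C4 and C6-O2. O2-C4 rises to a double bond, and the bridge leaves as carbon dioxide. C3-C7 rises to a double bond, C5-C6 rises to a double bond, and C7-C5 drops to a single bond. What remains is a six-membered ring with two double bonds, the methoxy group still on it. The step drawn here, read from left to right, is a retro-Diels-Alder loss of carbon dioxide from the bicyclic adduct of a 2-pyrone and an alkene.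

The drawing holds no energy. So what has to be known? How high is the saddle point at each level of theory to hand, and how far does each number stand from that of the level at which the geometry was found? The saddle point and the minima on both sides were optimised at B3LYP-D3(BJ)/def2-SVP, and every other level is a single point on those geometries. Unless the sentence names something else, read every energy as electronic energy at B3LYP-D3(BJ)/def2-SVP in the gas phase and every barrier as measured from the reactant at its lowest located minimum. The calculation finds a 32.4 kcal/mol barrier above the reactant at its lowest located minimum, in electronic energy at B3LYP-D3(BJ)/def2-SVP in the gas phase for this step.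

Does that number stand alone? A single point on the same geometries yields a 29.5 kcal/mol barrier above the reactant at its lowest located minimum, in electronic energy at B3LYP-D3(BJ)/def2-TZVP//B3LYP-D3(BJ)/def2-SVP in the gas phase. A second single point returns a 41.8 kcal/mol barrier above the reactant at its lowest located minimum, in electronic energy at M06-2X/6-31G(d)//B3LYP-D3(BJ)/def2-SVP in the gas phase. A third brings a 40.1 kcal/mol barrier above the reactant at its lowest located minimum, in electronic energy at M06-2X/def2-TZVP//B3LYP-D3(BJ)/def2-SVP in the gas phase.

What of the two sides themselves, with carbon dioxide apart from the ring? The geometry's own level has a -2.2 kcal/mol reaction energy between the separate, relaxed molecules of the two sides, in electronic energy at B3LYP-D3(BJ)/def2-SVP in the gas phase. The single points, in the same order, have a -8.6 kcal/mol reaction energy between the separate, relaxed molecules of the two sides, in electronic energy at B3LYP-D3(BJ)/def2-TZVP//B3LYP-D3(BJ)/def2-SVP in the gas phase, then a 4.1 kcal/mol reaction energy between the separate, relaxed molecules of the two sides, in electronic energy at M06-2X/6-31G(d)//B3LYP-D3(BJ)/def2-SVP in the gas phase. The remaining one has a -2.4 kcal/mol reaction energy between the separate, relaxed molecules of the two sides, in electronic energy at M06-2X/def2-TZVP//B3LYP-D3(BJ)/def2-SVP in the gas phase.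

How far, then, does each single point stand from the barrier at the geometry's own level? With B3LYP-D3(BJ)/def2-SVP as the reference, B3LYP-D3(BJ)/def2-TZVP//B3LYP-D3(BJ)/def2-SVP gives a barrier, counted from the reactant at its lowest located minimum, that is 2.9 kcal/mol lower, in electronic energy in the gas phase. Next in the same order, with B3LYP-D3(BJ)/def2-SVP as the reference, M06-2X/6-31G(d)//B3LYP-D3(BJ)/def2-SVP gives a barrier, counted from the reactant at its lowest located minimum, that is 9.4 kcal/mol higher, in electronic energy in the gas phase. And for the remaining level, with B3LYP-D3(BJ)/def2-SVP as the reference, M06-2X/def2-TZVP//B3LYP-D3(BJ)/def2-SVP gives a barrier, counted from the reactant at its lowest located minimum, that is 7.7 kcal/mol higher, in electronic energy in the gas phase.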